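In `CCO/[C:8]([CH3:7])=[CH:1]/[CH:6]=[O:9]>>CCO[C:8](=[CH2:7])/[CH:1]=[CH:6]\[OH:9]` the bonds to be made and broken are H7-O9, which forms, and H7-C7, which breaks. As drawn, from left to right, this step is a [1,5] sigmatropic shift of hydrogen from a methyl group, cis to the carbonyl group, to the oxygen of an enone or enal, giving a dienol. The reactant is an enal carrying an ethoxy group: C8 bears the ethoxy oxygen and the methyl carbon C7, and it is double-bonded to C1, which carries one hydrogen and the aldehyde carbon C6, itself double-bonded to O9. H7 is one of the three hydrogens on C7. C7-C8 rises to a double bond and C1-C6 rises to a double bond, while C8-C1 drops to a single bond and C6-O9 drops to a single bond. In the product C7 is a methylene end with two hydrogens, O9 is a hydroxyl oxygen bearing the former H7, and O9 stands cis to C8 across the new C1-C6 double bond. The geometries come from B3LYP-D3(BJ)/def2-SVP; the barriers, electronic energies in the gas phase, count from the reactant at its lowest located minimum. Between B3LYP-D3(BJ)/def2-SVP and ωB97M-V/def2-TZVP this step's barrier moves by +2.1 kcal/mol: from 28.3 kcal/mol to 30.4 kcal/mol. Eight of ten of the 225 steps of its class computed alike show a move between +2.1 kcal/mol and +3.7 kcal/mol, with a median of +2.9 kcal/mol: this step lies at the lower edge of that span. The ωB97M-V/def2-TZVP barrier of a next step computed alike is estimated from its B3LYP-D3(BJ)/def2-SVP barrier by adding the class's median, and 0.8 kcal/mol is the allowance: it held in eight of ten or more of these steps. With no median added, this step's two barriers, 28.3 kcal/mol and 30.4 kcal/mol, are 2.1 kcal/mol apart; with the median added the sum reads 31.2 kcal/mol and misses by 0.8 kcal/mol: within the allowance. The 225 steps counted include this step.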